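We start at the reactant end of the path, with the two molecules on the board: `[N-]=[N+]=O` and `C=C(C)C(OC)OC`. Written with labels, the step we want to follow is `[N-:4]=[N+:5]=[O:1].COC(OC)[C:9](C)=[CH2:7]>>COC(OC)[C@:9]1(C)[N:4]=[N:5][O:1][CH2:7]1`. As drawn, from left to right, this step is a 1,3-dipolar cycloaddition of nitrous oxide to an alkene.

Let us go through the atoms. In nitrous oxide N5 stands in the middle, bonded to N4 on one side and to O1 on the other. N5 carries the formal positive charge and N4 the formal negative charge. In the alkene C7 is a methylene end, doubly bonded to C9. C9 carries a methyl group and a carbon that holds two methoxy groups. The chain of nitrous oxide has two ends, O1 and N4, and the double bond has two ends, C7 and C9, so we can pair them off as the drawing does.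

Two bonds form: O1-C7 and N4-C9. Drawn as `COC(OC)[C@@:9]1(C)[CH2:7][O:1][N:5]=[N:4]1`, the product carries a ring of five atoms. In that ring O1 is bonded to N5 and to C7, and the drawing has a double bond between N4 and N5. O1-N5 drops to a single bond, and so does C7-C9. C9 ends up bonded to N4, to C7, to the methyl group and to the carbon with the two methoxy groups.

We need a common language for the numbers that come. Energies are given in electronic energy at B3LYP-D3(BJ)/def2-SVP in the gas phase and a barrier is counted from the complex of the two partners, unless something else is named. Also, by bond order is meant the Wiberg bond order in the IAO basis, by charge the IAO charge.

Now we walk along the path, keeping our eyes on the pair O1 and C7 and on the pair N4 and C9. The point at 3% of the stretch of the path in which the bonds change has an electronic energy at B3LYP-D3(BJ)/def2-SVP in the gas phase of 16.2 kcal/mol above the complex of the two partners, with 2.43 Å for O1-C7 (bond order 0.06), 2.44 Å for N4-C9 (0.06).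

With O1, C7, N4 and C9 still in view, where does the transition state lie? The transition state lies at 46% of the stretch of the path in which the bonds change.

How high does it stand? In the calculation the climb comes out as a 28.3 kcal/mol barrier at B3LYP-D3(BJ)/def2-SVP in the gas phase, in electronic energy, above the complex of the two partners. Beside it stands a 32.2 kcal/mol barrier at ωB97M-V/def2-TZVP//B3LYP-D3(BJ)/def2-SVP in the gas phase, in electronic energy, above the complex of the two partners.

How far have the two forming bonds come at that point? The two forming bonds have made 41% of their change in bond order at the transition state, on average: by that measure (under 40% early, over 60% late) it is central; where it lies on the way, in per cent of the stretch, is another measure. The path has a single stage.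

We go on along the path and look again at O1-C7 and N4-C9. The point at 99% of the stretch of the path in which the bonds change has an electronic energy at B3LYP-D3(BJ)/def2-SVP in the gas phase of 2.0 kcal/mol above the complex of the two partners, with 1.53 Å for O1-C7 (bond order 0.87), 1.57 Å for N4-C9 (0.90). At 99% of that stretch the path is not yet at its end: the energy there lies 4.6 kcal/mol above the minimum at the product end of the path. The calculation gives a -2.6 kcal/mol reaction energy at B3LYP-D3(BJ)/def2-SVP in the gas phase, in electronic energy, between the minima at the two ends of the path.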